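In `Fc1c(F)c(F)c([C:4]#[CH:1])c(F)c1F.C1CO[BH:2]O1>>Fc1c(F)c(F)c([C:4](=[CH2:1])[B:2]2OCCO2)c(F)c1F` we have to make C4-B2 and C1-H2 and break B2-H2. Let us read the drawing slowly. C4 is the alkyne carbon that bears the ring with five fluorines, and C1 is the terminal alkyne carbon with its own hydrogen. The boron carries H2 on the left and sits in a five-membered ring with two oxygens and two carbons. On the right, C4 holds the boron as well as the fluorinated ring, and C1 is a methylene end that has taken up H2. The two alkyne carbons stay joined, and their triple bond is drawn double in the product.

As drawn, from left to right, this step is a hydroboration of an alkyne by a free monomeric borane, boron and hydrogen adding to one side over four centres.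

The saddle point and the minima on both sides are optimised at B3LYP-D3(BJ)/def2-SVP, and each other level is a single point on those geometries. So we have some open questions on the board. What does going from the geometry's own level to each of the others do to the barrier? How high is the barrier at each level? And what is the reaction energy at each of them? Unless the sentence names something else, read every energy as electronic energy at B3LYP-D3(BJ)/def2-SVP in the gas phase and every barrier as measured from the separated molecules.

We take the other five levels one at a time, each set against the geometry's own. We begin on the basis set of that level: set against B3LYP-D3(BJ)/def2-SVP, B3LYP/def2-SVP//B3LYP-D3(BJ)/def2-SVP raises the barrier, counted from the separated molecules, by 7.1 kcal/mol; both barriers are in electronic energy in the gas phase. Then a different basis set with the geometry's own functional: set against B3LYP-D3(BJ)/def2-SVP, B3LYP-D3(BJ)/def2-TZVP//B3LYP-D3(BJ)/def2-SVP raises the barrier, counted from the separated molecules, by 6.3 kcal/mol; both barriers are in electronic energy in the gas phase. Now a different functional and a different basis set: set against B3LYP-D3(BJ)/def2-SVP, M06-2X/6-311+G(d,p)//B3LYP-D3(BJ)/def2-SVP raises the barrier, counted from the separated molecules, by 3.5 kcal/mol; both barriers are in electronic energy in the gas phase. Then another functional on the basis set we began with: set against B3LYP-D3(BJ)/def2-SVP, PBE0-D3(BJ)/def2-SVP//B3LYP-D3(BJ)/def2-SVP lowers the barrier, counted from the separated molecules, by 7.0 kcal/mol; both barriers are in electronic energy in the gas phase. The fifth level brings its own functional and basis set: set against B3LYP-D3(BJ)/def2-SVP, ωB97X-D/def2-TZVP//B3LYP-D3(BJ)/def2-SVP raises the barrier, counted from the separated molecules, by 4.1 kcal/mol; both barriers are in electronic energy in the gas phase.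

With the shifts written down, we turn to the barriers themselves, in the same order of levels. The geometry's own level heads the list with a 33.0 kcal/mol barrier in electronic energy above the separated molecules at B3LYP-D3(BJ)/def2-SVP in the gas phase. Beneath it we write a 40.1 kcal/mol barrier in electronic energy above the separated molecules at B3LYP/def2-SVP//B3LYP-D3(BJ)/def2-SVP in the gas phase. Next on the board stands a 39.3 kcal/mol barrier in electronic energy above the separated molecules at B3LYP-D3(BJ)/def2-TZVP//B3LYP-D3(BJ)/def2-SVP in the gas phase. Then comes a 36.5 kcal/mol barrier in electronic energy above the separated molecules at M06-2X/6-311+G(d,p)//B3LYP-D3(BJ)/def2-SVP in the gas phase. The calculation continues with a 26.0 kcal/mol barrier in electronic energy above the separated molecules at PBE0-D3(BJ)/def2-SVP//B3LYP-D3(BJ)/def2-SVP in the gas phase. The list ends with a 37.1 kcal/mol barrier in electronic energy above the separated molecules at ωB97X-D/def2-TZVP//B3LYP-D3(BJ)/def2-SVP in the gas phase.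

A second column on the board holds the reaction energies, again in the same order of levels. At its head we write a -53.7 kcal/mol reaction energy in electronic energy between the separate, relaxed molecules of the two sides at B3LYP-D3(BJ)/def2-SVP in the gas phase. Beneath it stands a -48.0 kcal/mol reaction energy in electronic energy between the separate, relaxed molecules of the two sides at B3LYP/def2-SVP//B3LYP-D3(BJ)/def2-SVP in the gas phase. Next we have a -48.4 kcal/mol reaction energy in electronic energy between the separate, relaxed molecules of the two sides at B3LYP-D3(BJ)/def2-TZVP//B3LYP-D3(BJ)/def2-SVP in the gas phase. Then comes a -50.5 kcal/mol reaction energy in electronic energy between the separate, relaxed molecules of the two sides at M06-2X/6-311+G(d,p)//B3LYP-D3(BJ)/def2-SVP in the gas phase. After that we write a -58.2 kcal/mol reaction energy in electronic energy between the separate, relaxed molecules of the two sides at PBE0-D3(BJ)/def2-SVP//B3LYP-D3(BJ)/def2-SVP in the gas phase. The column ends with a -50.4 kcal/mol reaction energy in electronic energy between the separate, relaxed molecules of the two sides at ωB97X-D/def2-TZVP//B3LYP-D3(BJ)/def2-SVP in the gas phase.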